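Start at the reactant end of the path and take nothing on trust beyond the drawing: `C[CH:1]=[N+:6]=[N-:7].CCC[C:5]1=[CH:9]CCC1>>CCC[C@@:5]12CCC[C@@H:9]1[C@H:1](C)[N:6]=[N:7]2`. As drawn, from left to right, this step is a 1,3-dipolar cycloaddition of a diazo compound to an alkene. On the left stand two molecules. In the diazo compound, C1 carries a methyl group and one hydrogen and is double-bonded to N6; N6 carries the formal positive charge, and N7, at the terminus, carries the formal negative charge. In the alkene, C5 and C9 are the two carbons of the double bond in a five-membered carbon ring; C5 carries a propyl chain, and C9 carries one hydrogen. On the right the propyl chain still stands on C5, the methyl group still stands on C1, and C1 and C9 each keep their hydrogen.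

Read off the drawing, two bonds must form: C1-C9 and N7-C5. C1-N6 drops to a single bond. C9-C5 drops to a single bond. The new ring on the right holds C1, C9, C5, N7 and N6, five atoms, and it shares C5 and C9 with the carbon ring. The formal charges on N6 and N7 are gone on the right, and C1, C5 and C9 are now drawn as three stereocentres.

The drawing stops there, and only the calculation can go on. Unless something else is named, barriers are counted from the complex of the two partners and given in electronic energy, in the gas phase, at B3LYP-D3(BJ)/def2-SVP. The bond orders are of Wiberg's kind, in the IAO basis.

Look at C1 and C9, and at N7 and C5: where does the transition state lie, and how far apart do these atoms stand there? 36% of the way along the stretch of the path in which the bonds change, the electronic energy at B3LYP-D3(BJ)/def2-SVP in the gas phase lies 16.7 kcal/mol above the complex of the two partners; C1-C9 measures 2.30 Å (bond order 0.32), N7-C5 measures 2.29 Å (0.27). Is that position early or late? Early or late is judged here by the bond orders: on average the two forming bonds have come 31% of their way at the transition state (early under 40%, late over 60%), which makes it early; the place on the way, in per cent of the stretch, is a second measure.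

How high is the barrier to forming C1-C9 and N7-C5, counted at two levels? The calculation finds a barrier that comes to 16.7 kcal/mol above the complex of the two partners, in electronic energy at B3LYP-D3(BJ)/def2-SVP in the gas phase. Right beside it stands a barrier that comes to 19.2 kcal/mol above the complex of the two partners, in electronic energy at ωB97M-V/def2-TZVP//B3LYP-D3(BJ)/def2-SVP in the gas phase. The path runs in one stage.

And at the close of the stretch, what do C1-C9 and N7-C5 measure? 100% of the way along the stretch of the path in which the bonds change, the electronic energy at B3LYP-D3(BJ)/def2-SVP in the gas phase lies 24.5 kcal/mol below the complex of the two partners; C1-C9 measures 1.59 Å (bond order 0.96), N7-C5 measures 1.64 Å (0.87). From the point at 100% of that stretch the energy has 6.4 kcal/mol yet to fall to the minimum at the product end of the path. The calculation arrives at a -30.9 kcal/mol reaction energy between the minima at the two ends of the path, in electronic energy at B3LYP-D3(BJ)/def2-SVP in the gas phase. B3LYP-D3(BJ)/def2-SVP puts this step's reaction energy too high: on the same geometries ωB97M-V/def2-TZVP gives -38.6 kcal/mol.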